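Start with what the drawing itself allows: `O=C(N1CCc2ccccc21)[CH:9]=[CH2:7].C1CCC([C:3]#[N+:4][O-:5])CC1>>O=C(N1CCc2ccccc21)[C@@H:9]1[CH2:7][C:3](C2CCCCC2)=[N:4][O:5]1`. C9 carries the amide carbonyl, and the amide nitrogen closes a five-membered ring fused to a benzene ring. C7 is the terminal methylene end of the alkene, bonded to C9. C3 carries a cyclohexyl ring and is triply bonded to N4, and N4 bears O5, with a positive formal charge on N4 and a negative one on O5.

What has to change? C7-C3 forms and C9-O5 forms. C7-C9 falls to a single bond, and C3-N4 is a double bond in the product. The product carries a new five-membered ring. The reaction is a cycloaddition of a nitrile oxide to a terminal alkene.

What can be foreseen from this alone? The forecaster saw the structures, the bonds that change, the method and what was asked, but no number. The forecaster expected long forming bonds, because it judged the reaction strongly exothermic. The forecaster reasoned that the large coefficient at C7 should make C7-C3 the tighter forming bond. It expected C9-O5 to be the looser one, because C9 carries the substituent. The forecaster expected the bending of the dipole at C3 and N4 to be the main cost of the barrier. It reasoned that the acyl group and dispersion attraction between the partners should lower the barrier. Both geometries and energies stem from a neural network potential, OrbMol v2. The potential imitates ωB97M-V/def2-TZVPD. A small network taught on like steps at the potential's target DFT level corrected both geometries and energies.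

How long are the forming bonds at the transition state? The saddle point shows a C7-C3 length of 2.19 Å and C9-O5 at 2.28 Å. For the carbon-carbon distance, the forecast of 2.25 Å for C7-C3 is 0.06 Å longer than the calculated value. The forecast of 2.37 Å for C9-O5 is 0.09 Å longer than the calculated value.

For what comes next, GFN2-xTB provided the Wiberg bond orders and the charges. How much bonding do these contacts hold? The calculation gives a bond order of 0.26 for C7-C3 at the saddle and a bond order of 0.18 for C9-O5. And the bonds of the partners themselves? There the transition state carries a bond order of 1.66 for C7-C9, a bond order of 2.11 for C3-N4 and a bond order of 1.37 for N4-O5.

How high is the climb? Numbers mean gas-phase electronic energy, measured from the separated molecules. The calculation arrives at a barrier that comes to 11.2 kcal/mol. The blind guess of 9.0 kcal/mol for the barrier lies 2.2 kcal/mol under the calculated value. The path was followed from one initial conformer.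

Where does the step end? It closes with a -49.0 kcal/mol reaction energy, between the separate, relaxed molecules of both sides.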